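Seeing `c1c(C(F)(F)F)ccc(c1)-c1c(cc[c:3]([CH:2]CC)c1)[C@H](N1CCC(C)CC1)c1ccc(F)cc1.[CH2:6]=[CH:4]C#N>>C1CN(CCC1C)[C@@H](c1cc[c:3](cc1-c1ccc(cc1)C(F)(F)F)[C@@H:2]([CH2:6][CH:4]C#N)CC)c1ccc(F)cc1`, the forecaster thought the radical at C2 should attack C6, the unsubstituted terminal carbon of the acrylonitrile. The step is an addition of a carbon radical to an alkene bearing an acceptor group. Reading the drawing myself: in the substrate C2 carries the unpaired electron and is bonded to ring carbon C3 and to an ethyl chain. In the product C2-C6 forms, C6-C4 becomes single, and the unpaired electron stands on C4, which bears the cyano group.

The forecaster reasoned that the cyano group should stabilise the new radical at C4. It expected attack at C6 to be favoured. The forecaster thought the radical at C2 would be delocalised into the ring and only moderately reactive. It reasoned that adding to the alkene should cost that delocalisation and raise the barrier. The forecaster judged that the ethyl group should give the radical slight nucleophilic character, and that this should suit the polarised alkene. It expected the cyano group to help by lowering the alkene's acceptor orbital. The forecaster assumed that the amine-bearing carbon and the trifluoromethyl-substituted aryl group would stand away from the reacting centre and act mainly through weak contacts. It reasoned that stiffening the contact into a real forming bond should add a free-energy cost to the electronic barrier, and that contacts with this large substrate might add a bit more. The forecaster expected an exothermic step with a fairly early transition state, and it concluded that the forming C2-C6 bond should be long there.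

Convention for everything below: values are gas-phase free energy (1 atm, 298 K, Grimme's treatment of low modes), measured from the two partners' complex. The energies and geometries come from a neural network potential named OrbMol v2.

How high is the climb? The computation returns a barrier of 15.1 kcal/mol. The blind forecast of 11.5 kcal/mol for the barrier turned out 3.6 kcal/mol too low. Next comes a reaction energy of -8.6 kcal/mol between the minima at either end. A single arrangement and conformer of the partners was followed, and a lower one is not ruled out.

Now the geometry. The alkene bond shows C6-C4 measuring 1.33 Å at the reactant end, C6-C4 measuring 1.37 Å at the saddle and C6-C4 measuring 1.49 Å in the path's last minimum. The link from C2 into the ring has a C2-C3 separation of 1.41 Å at the reactant end of the path, C2-C3 measuring 1.44 Å at the saddle and C2-C3 measuring 1.51 Å at the end of the path. The new bond has C2-C6 measuring 1.55 Å at the product end of the path and C2-C6 measuring 2.18 Å at the transition state. The guess of 2.29 Å for C2-C6 lay 0.11 Å too long. The potential imitates ωB97M-V/def2-TZVPD.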